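`C#C[C:4](=C)[C:6](=[C:9]=C)[OH:7]`

Two bonds carry this step: C4-C9 forms and C6-C4 breaks. Reading the reactant `C#C[C:4](=C)[C:6](=[C:9]=C)[OH:7]`, C4 is the carbon that bears the ethynyl group and a methylene group, and it is attached to C6. C6 holds the hydroxyl oxygen O7 and is the start of an allene, doubly bonded to C9, which in turn carries a terminal methylene. In the product `[H]/[O+:7]=[C-:6]\[C:9](=C)[C:4](=C)C#C` the enyne fragment on C4 has moved over to the neighbouring carbon C9. C6 is left with two partners only, O7 and C9, and is drawn with a negative formal charge next to a positively charged O7 that still has its hydrogen. The C6-C9 bond drops to a single bond, and C6-O7 rises to a double bond.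

At the saddle point the migrating carbon has to be in contact with both its old and its new neighbour. C4, C6 and C9 make up a three-membered ring there, and the C6-O7 bond lies outside that ring.

The structures of the saddle point and of the minima on both sides were optimised at B3LYP-D3(BJ)/def2-SVP, and the other levels are single points on those structures. How high is the barrier for shifting a carbon group in this way? How does the product, with its charges as drawn, compare in energy with the neutral allenol? And how does the answer depend on the level chosen?

On conventions, what follows is electronic energy at B3LYP-D3(BJ)/def2-SVP in the gas phase wherever nothing else is named, with each barrier counted from the minimum at the reactant end of the path. For the climb to the saddle point the calculation finds a barrier of 64.4 kcal/mol in electronic energy above the minimum at the reactant end of the path at B3LYP-D3(BJ)/def2-SVP in the gas phase. The product end of the path shows a reaction energy in electronic energy between the minima at the two ends of the path at B3LYP-D3(BJ)/def2-SVP in the gas phase that comes to 30.3 kcal/mol.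

Next comes the same functional with its correction term left out, which yields a barrier of 65.0 kcal/mol in electronic energy above the minimum at the reactant end of the path at B3LYP/def2-SVP//B3LYP-D3(BJ)/def2-SVP in the gas phase. Set against the geometry's own level, in electronic energy in the gas phase, the change from B3LYP-D3(BJ)/def2-SVP to B3LYP/def2-SVP//B3LYP-D3(BJ)/def2-SVP moves the barrier, counted from the minimum at the reactant end of the path, by 0.6 kcal/mol, which counts as about the same. The same single points give a reaction energy in electronic energy between the minima at the two ends of the path at B3LYP/def2-SVP//B3LYP-D3(BJ)/def2-SVP in the gas phase that comes to 31.7 kcal/mol.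

The remaining level returns a barrier of 64.5 kcal/mol in electronic energy above the minimum at the reactant end of the path at M06-2X/def2-TZVP//B3LYP-D3(BJ)/def2-SVP in the gas phase, along with a reaction energy in electronic energy between the minima at the two ends of the path at M06-2X/def2-TZVP//B3LYP-D3(BJ)/def2-SVP in the gas phase that comes to 30.3 kcal/mol. As for the shift, in electronic energy in the gas phase, the change from B3LYP-D3(BJ)/def2-SVP to M06-2X/def2-TZVP//B3LYP-D3(BJ)/def2-SVP moves the barrier, counted from the minimum at the reactant end of the path, by 0.1 kcal/mol, which counts as about the same.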